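`[c:4]1(cc([n:5][n:8]1-[c:6]1[c:3]([Cl:2])cc(c[c:1]1[Cl:7])C(F)(F)F)SC)[NH2:9]`

The groups beside the moving bond N8-C6 settle this answer, and the drawing carries them all: `[c:4]1(cc([n:5][n:8]1-[c:6]1[c:3]([Cl:2])cc(c[c:1]1[Cl:7])C(F)(F)F)SC)[NH2:9]`

Of the four atoms beside the axis, C4 bears an amino group, N5 is bare, C1 bears a chlorine and C3 bears a chlorine. What happens here is the passage of two linked aromatic rings through a common plane. The bond joins nitrogen N8 of the five-membered ring to carbon C6 of the six-membered ring, which carries a trifluoromethyl group opposite C6. Energies and structures come from a neural network potential named OrbMol v2.

The forecaster reasoned that the two rings began almost at right angles, as two chlorines against an amino group and a lone pair left no room for overlap across the bond to compete. It allowed a small departure from right angles, as an amino hydrogen could lean toward a chlorine or the aryl face and the two flanks were unequal. It placed the cost in forcing the flat form, where Cl2 pressed against the amino group on C4 and Cl7 met the lone pair of N5, and it judged the first contact the costly one. It listed the relief on offer: the five-membered ring could splay its substituents, the amino group could pyramidalise and twist, the chlorines could bend out of plane, and the angles at N8 and C6 could open. The short bond between the rings worked against that relief, while the electron-poor aryl ring offered slight help in the flat form. Overall it anticipated a substantial barrier, though below that of a biaryl blocked at all its flanks.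

The potential approximates ωB97M-V in def2-TZVPD. What do the rings do along the path? At the outset the angle between the two ring planes is about 75°, at the top 8°, at the finish about 75°. For the twist at the start the forecast stood at 80°, about 5° too wide. Which atoms pass each other? At the top C4 faces C3 and N5 faces C1. The torsion C4-N8-C6-C1 measures -174° at the top. Which contacts mark that passage? Where C4 passes C3, the nearest approach is H9···Cl2 at 2.24 Å. At the top, where N5 meets C1, N5···Cl7 is down to 2.73 Å. Which internal coordinates respond? The angle N8-C6-C3 runs from 121° at the outset to 127° at the top and to 121° at the finish. N8-C6 is 1.41 Å at the outset, 1.42 Å at the top and 1.41 Å at the finish. What does the turn cost? The scale is gas-phase electronic energy, from the first minimum. The computation finds a 28.6 kcal/mol barrier. The path was traced from one starting conformer. The guess for the barrier, 18.0 kcal/mol, lay 10.6 kcal/mol too low. How do the two ends compare? The end minus the start is 0.0 kcal/mol, too little to call one the lower. A turn in the opposite sense is equivalent in the drawing, as one ring is symmetric about the axis, and was not computed.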